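Let us start with what is drawn. The reactant is `[H]/[N:5]=[N:7]/[C:2](C)(N)[NH2:1]`. C2 is a saturated carbon with four substituents: a methyl group, two amino groups and the azo unit. One of the amino nitrogens is N1; the other one carries no label. The azo unit is attached through N7, and N7 is double-bonded to N5, which bears a hydrogen. The product is `C[C:2](=[NH2+])[N:7]([NH-:5])[NH2:1]`. There the amino nitrogen N1 sits on N7, the unlabelled nitrogen is drawn doubly bonded to C2 with a positive formal charge, and N5 is drawn with a negative formal charge and its hydrogen still on it.

So the bookkeeping is short. C2-N1 breaks. N1-N7 forms. N7-N5 drops to a single bond. Three of the labelled atoms, N1, C2 and N7, form a ring at the transition state, and N7-N5 lies outside that ring.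

What would one say from the drawings alone? The forecaster reasoned that the amino group must bridge the bond from C2 to N7 on its way across. It thought an amino group a poor migrating group, and it expected the azo nitrogen to accept only reluctantly while its double bond is intact. The forecaster argued that a product with separated charges and nothing around to soften them should make the path a steep climb, so that the saddle point should be late. It expected the remaining amino group to push N1 off the carbon before N1 swings in and binds to N7. The forecaster judged that such an uneven sequence would amount to a path in two stages. From these arguments it guessed a barrier as well.

Now we walk along the path. Our conventions: the level is B3LYP-D3(BJ)/def2-SVP in the gas phase and the energies are given in electronic energy, unless something else is named; a barrier is counted from the minimum at the reactant end of the path. Also, the bond orders are of Wiberg's kind, in the IAO basis and the charges are IAO charges.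

We stop where N1 is somewhere between its two partners and look at both contacts of N1: at 49% of the stretch of the path in which the bonds change the electronic energy at B3LYP-D3(BJ)/def2-SVP in the gas phase is 50.6 kcal/mol above the minimum at the reactant end of the path, with N1-N7 at 2.13 Å (bond order 0.27), C2-N1 at 2.22 Å (0.32).

Where does the top of the path come? The calculation answers that the transition state lies at 66% of the stretch of the path in which the bonds change. On its position, the blind forecast that the transition state would be late holds: judged by how far the bond changes have come, the transition state is late.

Next we look beyond the top, again at the two distances from N1: at 74% of the stretch of the path in which the bonds change the electronic energy at B3LYP-D3(BJ)/def2-SVP in the gas phase is 53.0 kcal/mol above the minimum at the reactant end of the path, with N1-N7 at 1.88 Å (bond order 0.52), C2-N1 at 2.33 Å (0.11).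

Do the two bonds change one by one? C2-N1 reaches half of its change at 34% of the stretch of the path in which the bonds change, and N1-N7 reaches half of its change at 74% of that stretch. As to the sequence, the blind forecast that C2-N1 would change before N1-N7 along the path holds: along the path C2-N1 changes before N1-N7. The forecast that the path would run in two stages does not hold: the path runs in one stage.

That leaves the height. The path has a barrier of 53.6 kcal/mol in electronic energy above the minimum at the reactant end of the path at B3LYP-D3(BJ)/def2-SVP in the gas phase. On the same geometries the second method yields a barrier of 62.6 kcal/mol in electronic energy above the minimum at the reactant end of the path at ωB97M-V/def2-TZVP//B3LYP-D3(BJ)/def2-SVP in the gas phase. For the number itself, the blind forecast of 45.0 kcal/mol for the barrier in electronic energy above the minimum at the reactant end of the path at B3LYP-D3(BJ)/def2-SVP in the gas phase was 8.6 kcal/mol too low.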